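I start with what is drawn. The amino member is `C/[CH:6]=[CH:3]\[C:4](=[O:7])[NH:9]N`. The methyl member is `C/[CH:6]=[CH:3]\[C:4](=[O:7])[NH:9]C`. In each, N9 is bonded to the carbonyl carbon C4, which carries O7. C4 is joined to C3, and C3 is doubly bonded to C6, which bears a methyl group. The one group that varies sits on N9 itself. N9 is the atom that trades one bond for another. N9-C4 breaks. N9-C6 forms. The reacting atoms make a ring of four atoms at the transition state. For the amino member the step reads `C/[CH:6]=[CH:3]\[C:4](=[O:7])[NH:9]N>>C[C@H:6]([CH:3]=[C:4]=[O:7])[NH:9]N`.

What would the group on N9 do? The forecaster reasoned that an amino group pulls electron density from N9 and competes with the carbonyl group for its lone pair, but the latter claim is mistaken, since an amino group withdraws inductively and is not a π acceptor. It reasoned that the bond from N9 to the carbonyl carbon would then be easier to loosen in the hydrazide. The forecaster thought that the neighbouring lone pair would push up the lone pair on N9 and help its attack on the far alkene carbon. Both effects should point one way, toward a lower barrier for the amino member. The forecaster expected only a small gap, since it judged the cramped shift to be common to both.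

I need energies now, and unless something else is named, an energy here is an electronic energy at ωB97M-V/def2-TZVP on geometries from B3LYP-D3(BJ)/def2-SVP in the gas phase, and a barrier is counted from the minimum at the reactant end of the path. On the order of the two members, the blind forecast that the amino member would have the lower barrier holds: the barrier in electronic energy above the minimum at the reactant end of the path at ωB97M-V/def2-TZVP//B3LYP-D3(BJ)/def2-SVP in the gas phase for the methyl member, 58.5 kcal/mol, is higher than that for the amino member, 57.2 kcal/mol. The blind forecast of 2.0 kcal/mol for the gap by which the amino member would lie below the other, both barriers taken in electronic energy above the minimum at the reactant end of the path at ωB97M-V/def2-TZVP//B3LYP-D3(BJ)/def2-SVP in the gas phase, came out 0.7 kcal/mol too large, which counts as a hit. Stated directly, the barrier in electronic energy above the minimum at the reactant end of the path at ωB97M-V/def2-TZVP//B3LYP-D3(BJ)/def2-SVP in the gas phase of the amino member lies 1.3 kcal/mol below that of the methyl member.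

Now I look at the transition states. A word on the quantities: the charges are IAO charges and the bond orders are of Wiberg's kind, in the IAO basis, at B3LYP-D3(BJ)/def2-SVP. I take the two bonds at N9, and the calculation finds that N9-C6 is further along than N9-C4 at the transition state of the amino member. Where along the path does each saddle point sit? By the bond orders, the transition state is central in both members. Next I check N9, the atom that carries the varied group: the charge on N9 at the transition state of the amino member, -0.17 e, is more positive than that at the transition state of the methyl member, -0.27 e. For the remaining measures, the two members are about the same in the mean share of their change in bond order that the two forming and breaking bonds have made, the charge on C6, the charge on C4 and the synchronicity, all at the transition state. Then I ask where the step ends, and the reaction energy in electronic energy between the minima at the two ends of the path at ωB97M-V/def2-TZVP//B3LYP-D3(BJ)/def2-SVP in the gas phase for the methyl member, 22.4 kcal/mol, and that for the amino member, 22.3 kcal/mol, are about the same.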